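Student: Take `C[C:9]1=[C:4](F)[CH2:1][CH:6]=[CH:10][CH2:7]1>>C[c:9]1[c:4](F)[cH:1][cH:6][cH:10][cH:7]1.[H][H]`: what barrier does this step have, and where does it stand among steps of its class?

Tutor: One bond has to be made, H1-H7, and two have to be broken, H1-C1 and C7-H7. The step drawn here, read from left to right, is a loss of dihydrogen from a cyclohexa-1,4-diene to an arene. The reactant, `C[C:9]1=[C:4](F)[CH2:1][CH:6]=[CH:10][CH2:7]1`, is a six-membered carbon ring with two double bonds drawn in it, C4-C9 and C6-C10. Between these stand the two ring methylene carbons, C1 bearing H1 and C7 bearing H7, each with one further hydrogen. C4 bears the fluorine and lies next to C1; C9 bears the methyl group and lies next to C7. C6 and C10 each bear one hydrogen. The product `C[c:9]1[cH:7][cH:10][cH:6][cH:1][c:4]1F` has an arene ring, where C1 and C7 now each bear one hydrogen, and H1 and H7 are joined in dihydrogen, `[H][H]`.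

Geometries from B3LYP-D3(BJ)/def2-SVP; on them electronic energies in the gas phase, barriers from the reactant at its lowest located minimum. From B3LYP/def2-SVP to B3LYP-D3(BJ)/def2-SVP this step's barrier goes from 52.4 kcal/mol to 50.2 kcal/mol: by -2.2 kcal/mol. In its class, 100 steps computed alike, the same change comes to -2.3 kcal/mol in the median and to between -2.5 kcal/mol and -1.9 kcal/mol in eight of ten: this step lies inside that span. For a next step of this class computed alike, add the class's median to its barrier at B3LYP/def2-SVP and allow 0.4 kcal/mol either way for the barrier at B3LYP-D3(BJ)/def2-SVP: in the class itself that held for eight of ten or more of the steps. This step's own two misses: 2.2 kcal/mol with nothing added, 0.1 kcal/mol with the median added (50.1 kcal/mol against 50.2 kcal/mol); the second is within the allowance. The 100 steps counted do not include this step.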